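The starting material `C[c:2]1[c:5](N)[c:4](C)[nH][c:6]1O` is a five-membered ring of four carbons and one nitrogen that carries a hydrogen. C6 bears the hydroxyl group and C4 a methyl group, and these two carbons flank the ring nitrogen. C2, next to C6, bears the other methyl group. C5, between C2 and C4, bears the amino group. In the product `C[C:2]1=[C:5](N)[C@@:4]2(C)N[C@@:6]12O` a bond joins C6 and C4 across the ring, so the nitrogen now sits in a three-membered ring with these two carbons, fused to a four-membered ring made of C6, C2, C5 and C4. C6-C4 forms, and it is the only new bond of the step. C6-C2 drops to a single bond, C5-C2 rises to a double bond, and C5-C4 drops to a single bond. C4 and C6 each end with four single bonds and become stereocentres.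

The saddle point and the minima on both sides of it were optimised at B3LYP-D3(BJ)/def2-SVP in the gas phase, and the other levels are single points on those structures. How high is the climb to the bicyclic product, and what does the number depend on once the level is changed? A convention comes before any energy: unless something else is named, an energy here is an electronic energy at B3LYP-D3(BJ)/def2-SVP in the gas phase, and a barrier is counted from the minimum at the reactant end of the path.

The shifts are taken from the geometry's own level outward. For one of the other levels, in electronic energy in the gas phase, the change from B3LYP-D3(BJ)/def2-SVP to M06-2X/def2-TZVP//B3LYP-D3(BJ)/def2-SVP moves the barrier, counted from the minimum at the reactant end of the path, by 0.5 kcal/mol, which counts as about the same. For the remaining level, in electronic energy in the gas phase, the change from B3LYP-D3(BJ)/def2-SVP to ωB97M-V/def2-TZVP//B3LYP-D3(BJ)/def2-SVP lowers the barrier, counted from the minimum at the reactant end of the path, by 2.0 kcal/mol.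

The barriers themselves stand in the same order of levels: with the saddle point and the minima on both sides kept as optimised at B3LYP-D3(BJ)/def2-SVP, the barrier in electronic energy above the minimum at the reactant end of the path in the gas phase comes to 84.6 kcal/mol at B3LYP-D3(BJ)/def2-SVP, 84.1 kcal/mol at M06-2X/def2-TZVP and 82.6 kcal/mol at ωB97M-V/def2-TZVP.

What does the ring closure cost between the two minima? The calculation finds a reaction energy of 67.6 kcal/mol in electronic energy between the minima at the two ends of the path at B3LYP-D3(BJ)/def2-SVP in the gas phase. The single points on the same minima yield a reaction energy of 62.6 kcal/mol in electronic energy between the minima at the two ends of the path at M06-2X/def2-TZVP//B3LYP-D3(BJ)/def2-SVP in the gas phase. The third value is a reaction energy of 61.2 kcal/mol in electronic energy between the minima at the two ends of the path at ωB97M-V/def2-TZVP//B3LYP-D3(BJ)/def2-SVP in the gas phase.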